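The bonds that have to be made and broken carry their atom labels in the reaction `[H]/N=[C:5]([O:3][CH:1]=O)/[CH:8]=N/[H]>>N=[C:5]=[O:3].[H]/N=[CH:8]/[CH:1]=O`. In this step a carbon-carbon bond forms, a carbon-carbon bond breaks, a carbon-oxygen bond breaks and a carbon-oxygen single bond becomes a double bond; the steps of its class, steps that start from one molecule, taken from two public data sets and computed anew, all share this pattern of bonds between the same elements. The class takes in which changing bonds share an atom and leaves out all else in a structure; in size the members go up to 10 non-hydrogen atoms. The reactant `[H]/N=[C:5](/[CH:8]=N/[H])[O:3][CH:1]=O` is one open-chain molecule in which C5 bears three partners: an imine nitrogen, doubly bonded to C5 and carrying a hydrogen of its own; the oxygen O3; and C8. O3 is the bridge from C5 to C1, the carbon of a formyl group, which carries one hydrogen and a doubly bonded oxygen. C8 carries one hydrogen and a second imine nitrogen, which also has a hydrogen of its own. C5 bears no hydrogen, whereas C1 and C8 bear one each. No atom of the reactant or of the products carries a formal charge. C1 and C8 share no bond in the reactant: the chain between them runs through O3 and C5. C1-O3 and C5-C8, both single bonds as drawn, break. C1-C8 forms. C5-O3, drawn single in the reactant, rises to a double bond. At the saddle point the reacting atoms C1, O3, C5 and C8 form a ring of four atoms. The products are `N=[C:5]=[O:3]`, in which C5 bears double bonds to nitrogen and to O3, and `[H]/N=[CH:8]/[CH:1]=O`, in which the new bond C1-C8 puts the formyl group on the imine carbon. Measured from the minimum at the reactant end of the path, the two barriers share one level, B3LYP-D3(BJ)/def2-SVP, which also gave geometries and harmonic frequencies; the gas counts as ideal, 1 atm, 298.15 K; in this class one molecule passes through the saddle point. To reach a free energy of activation the electronic barrier is corrected for zero-point energy, for thermal enthalpy and, through minus the temperature times its change, for entropy. For this step the calculation gives 75.5 kcal/mol in electronic energy and 72.1 kcal/mol in free energy: its correction is -3.4 kcal/mol. Among 101 steps of this class the correction runs from -4.7 kcal/mol to -1.3 kcal/mol in four cases of five, with -2.6 kcal/mol as its median; the step told here lies inside that range. A margin of 2.1 kcal/mol around the electronic barrier less 2.6 kcal/mol took in at least four in five of these steps: keep it for a further step. Applied here the rule yields 72.9 kcal/mol, the calculation 72.1 kcal/mol; that leaves 0.8 kcal/mol, which is inside the margin.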